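The forecaster's first thought on seeing the structures is that we should expect a ring contraction. Let us draw it up. The reactant is `[H]/N=[C:5]1\CO[CH:8]=[CH:3][NH:6]1`, a six-membered ring, and the product is `[H]/N=[C:5]1\CO[CH:8]1/[CH:3]=[N:6]/[H]`, where a four-membered ring with the oxygen is left. C5 carries an exocyclic imine group on both sides of the arrow. C5 leaves N6 and ends up on C8, the carbon that bears the ring oxygen. In bonds: N6-C5 breaks and C5-C8 forms. N6-C3 rises to a double bond, and C8-C3 drops to a single bond. Formally, then, a carbon moves across the three atoms N6, C3 and C8.

Now the reasoning from the structures alone. The forecaster reasoned that a shift of this kind would find no easy route in so small a reacting ring. It reasoned that both the bond being made and the bond being given up should be long at the saddle point. The forecaster thought that the imine group on C5 and the oxygen on C8 would help somewhat, but it judged that neither would pay for exchanging the six-membered ring for the four-membered one. The forecaster concluded that the climb should be very costly. It also argued that the product should lie much above the reactant, so the transition state was expected to look like the product. The new bond was expected to be fairly short there already, and the old one should be stretched a little less than the new one is long.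

We turn to the optimised saddle point, where the reacting atoms C5, N6, C3 and C8 make up a ring of four atoms. We ask about the geometry of the new bond, and the structure has C5-C8 at 2.00 Å at the transition state, on the way to C5-C8 at 1.52 Å at the product end of the path. The blind forecast of 2.00 Å for C5-C8 at the transition state came out exactly right, which counts as a hit. The bond being given up starts with N6-C5 at 1.38 Å at the reactant end of the path, and the saddle point shows N6-C5 at 1.82 Å at the transition state. On this distance, the forecast of 1.95 Å for N6-C5 came out 0.13 Å too long, which counts as a hit.

How high does this point lie? A convention before we write any energy on the board: unless something else is named, an energy here is an electronic energy at ωB97M-V/def2-TZVP on geometries from B3LYP-D3(BJ)/def2-SVP in the gas phase, and a barrier is counted from the minimum at the reactant end of the path. For the climb the calculation gives a barrier in electronic energy above the minimum at the reactant end of the path at ωB97M-V/def2-TZVP//B3LYP-D3(BJ)/def2-SVP in the gas phase that comes to 91.7 kcal/mol. As to that height, the blind forecast of 55.0 kcal/mol for the barrier in electronic energy above the minimum at the reactant end of the path at ωB97M-V/def2-TZVP//B3LYP-D3(BJ)/def2-SVP in the gas phase came out 36.7 kcal/mol too low. Across the whole step we find a reaction energy of 30.5 kcal/mol in electronic energy between the minima at the two ends of the path at ωB97M-V/def2-TZVP//B3LYP-D3(BJ)/def2-SVP in the gas phase.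

What remains is where along the change the saddle point stands, and for that we need bond orders; the charges are IAO charges and the bond orders are of Wiberg's kind, in the IAO basis, at B3LYP-D3(BJ)/def2-SVP. The two bonds to C5 come with a C5-C8 bond order of 0.49 at the transition state and an N6-C5 bond order of 0.52. Next to them, the three-atom unit has an N6-C3 bond order of 1.77 and a C8-C3 bond order of 1.11. Counted as progress, C5-C8 has covered 50% of the way to its product bond order, and N6-C5 has covered 55% of the way to its product bond order. On average the two forming and breaking bonds stand at 52% of their change in bond order. For the position of the saddle point, the blind forecast that the transition state would be late does not hold: this is a central transition state.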